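`C[C:9](=[O:4])[C:10](c1cccnc1)=[C:7]=[O:6].CO[C:3]#[CH:1]>>CO[c:3]1[c:7](=[O:6])[c:10](-c2cccnc2)[c:9](C)[o:4][cH:1]1`

`CCC[C:10](=[C:7]=[O:6])[C:9](C)=[O:4].CO[C:3]#[CH:1]>>CCC[c:10]1[c:7](=[O:6])[c:3](OC)[cH:1][o:4][c:9]1C`

The two reactions shown share their class: either one, taken from left to right as drawn, is a [4+2] cycloaddition of an alpha-oxoketene with an alkyne to a 4H-pyran-4-one.

One change separates the two structures: the group on C10, a 3-pyridyl ring in the 3-pyridyl member and a propyl chain in the propyl member. Everything else in these notes goes for both members. Left-hand side: two molecules, the alpha-oxoketene and the alkyne. In the alpha-oxoketene, C10 is double-bonded to C7, which carries O6, and singly bonded to C9, which carries a methyl group and is double-bonded to O4. The alkyne has a triple bond C1-C3, with a hydrogen on C1 and a methoxy group on C3. Right-hand side: one molecule, the product. Its ring is six-membered, with one oxygen and five carbons. Going around it: O4, C1, C3, C7, C10, C9, back to O4. New on the right-hand side are O4-C1 and C7-C3, two bonds with no counterpart on the left. No pair of bonded atoms comes apart; what is gone is multiple bonding. O4-C9 drops to a single bond, C10-C7 drops to a single bond, C1-C3 drops to a double bond, and C9-C10 rises to a double bond. The changed group sits on C10 on both sides. That puts it on an atom whose bonds change, between C9 and C7 on the left and on a ring atom between the same two on the right, and next to C7, one end of a new bond.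

Either member's reaction energy is a difference between the separate, relaxed molecules of the two sides: right-hand side less left-hand side; only the level changes; the reaction energies stay electronic and in the gas phase; reaction energies are ranked with their signs, the more negative being the lower, and not ranked at 1.0 kcal/mol or less apart; the four numbers rest on the structures optimised at B3LYP-D3(BJ)/def2-SVP.

The reaction energies at M06-2X/def2-TZVP are -61.7 kcal/mol (the 3-pyridyl member) and -60.7 kcal/mol (the propyl member): a difference of 1.0 kcal/mol, too close to call.

At ωB97M-V/def2-TZVP the 3-pyridyl member shows a reaction energy of -62.6 kcal/mol, the propyl member one of -61.4 kcal/mol: a difference of 1.2 kcal/mol, and the 3-pyridyl member lies lower.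

Subtracting the 3-pyridyl member's reaction energy from the propyl member's gives the energy of a formal exchange: the propyl member's reaction forwards, the 3-pyridyl member's backwards.

The 3-pyridyl member's reaction energy shifts by -0.9 kcal/mol between M06-2X/def2-TZVP and ωB97M-V/def2-TZVP; the propyl member's shifts by -0.7 kcal/mol; that takes the difference from +1.0 kcal/mol to +1.2 kcal/mol: a change of 0.2 kcal/mol.

From 231 reactions of this class 335 pairs were formed and counted: one reaction energy shifts by 0.5 kcal/mol and a pair's difference by 0.3 kcal/mol (median sizes); in eight pairs out of ten the difference changes by 0.6 kcal/mol at most; a lower member can be named at M06-2X/def2-TZVP in 215 pairs: at ωB97M-V/def2-TZVP the same member is lower in 203, the other in none, and the call is too close in 12; the pairs counted for the class include this pair.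

In the case of one more pair from this class, take the difference as it stands at M06-2X/def2-TZVP and use that value at ωB97M-V/def2-TZVP: eight pairs out of ten stay within 0.6 kcal/mol; in 203 of the 215 ranked pairs the lower member stays the same; one reaction energy alone shifts by 0.5 kcal/mol in the median, more than the 0.3 kcal/mol of a difference but short of double; whether either level is right in itself, these counts do not say.

The rule, applied to this pair, misses by 0.2 kcal/mol, within the 0.6 kcal/mol allowed; the call is too close at M06-2X/def2-TZVP; at ωB97M-V/def2-TZVP the lower reaction energy belongs to the 3-pyridyl member.

How often such an estimate holds was counted on some computed cases of the class; for further cases it may hold less often.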